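`CC(=O)/[CH:5]=[N+:8](\C)[CH2-:4].CN(C)[CH:1]=[CH2:2]`

What happens between these two molecules, and how high is the barrier of this step?

An acetyl group sits on C5 and a dimethylamino group sits on C1 in the step as drawn: `CC(=O)/[CH:5]=[N+:8](\C)[CH2-:4].CN(C)[CH:1]=[CH2:2]>>CC(=O)[C@H:5]1[N:8](C)[CH2:4][C@H:1](N(C)C)[CH2:2]1`. The step drawn here, read from left to right, is a 1,3-dipolar cycloaddition of an azomethine ylide to an alkene.

In the azomethine ylide, C5 bears the acetyl group and one hydrogen and is joined by a double bond to N8, which bears a methyl group and the positive charge. N8 is also joined to C4, a methylene carbon that bears the negative charge. In the alkene, C1 bears the dimethylamino group and one hydrogen, and C2, at the other end of the double bond, bears two hydrogens. Two new carbon-carbon bonds form: C5-C2 joins the acetyl-bearing carbon to the alkene's methylene end, and C4-C1 joins the ylide's methylene carbon to the amino-bearing alkene carbon. C2-C1 drops to a single bond.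

The product holds a new five-membered ring with one nitrogen. N8 is a neutral amine nitrogen in it, with single bonds to C5, C4 and its methyl group, and C5 and C1 are its two stereocentres.

B3LYP-D3(BJ)/def2-SVP, gas phase, for energies, geometries and harmonic frequencies alike; in this class two molecules meet at the saddle point, and both barriers count from the separated molecules. Vibrations keep half a quantum each even at absolute zero: the zero-point energy; its change on the way to the saddle point goes into the barrier. This step has an electronic barrier of 7.3 kcal/mol; with zero-point energy it stands at 8.4 kcal/mol: a correction of +1.1 kcal/mol. The median of the corrections over 170 counted steps of this class is +1.5 kcal/mol; between +1.1 kcal/mol and +1.9 kcal/mol lie four of five; the step told here lies at the lower end of that range. A margin of 0.4 kcal/mol around the electronic barrier plus 1.5 kcal/mol took in at least four in five of these steps: keep it for a further step. Here: 7.3 kcal/mol plus 1.5 kcal/mol makes 8.8 kcal/mol, against 8.4 kcal/mol computed: 0.4 kcal/mol apart, inside the margin.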